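`C[C:1]1=[C:3](c2ncco2)[CH2:6][C:8](=[O:7])[CH2:4]1>>C[C:1]([C:3](c1ncco1)=[CH2:6])=[CH2:4].[C-:8]#[O+:7]` is the oxazol-2-yl member, `CC(C)C[C:3]1=[C:1](C)[CH2:4][C:8](=[O:7])[CH2:6]1>>CC(C)C[C:3]([C:1](C)=[CH2:4])=[CH2:6].[C-:8]#[O+:7]` the isobutyl member.

Taken from left to right as drawn, the one reaction is a cheletropic loss of carbon monoxide from a cyclic ketone to a diene and so is the other.

Both reactions have on the left-hand side a single molecule with the same core: a five-membered ring of C1, C3, C6, C8 and C4, in which C8 carries the carbonyl oxygen O7, C1 and C3 are joined by a double bond, and C1 bears a methyl group. On the right-hand side of each stand two molecules, an open-chain diene and carbon monoxide. Two bonds break, C6-C8 and C4-C8, so the ring is gone and C8 remains bonded to O7 alone. C8-O7, drawn double on the left, is a triple bond on the right. In the diene, C6-C3 rises to a double bond, C1-C4 rises to a double bond, and C3-C1 drops to a single bond. The one group that is changed sits on C3: the oxazol-2-yl member carries an oxazol-2-yl group there, the isobutyl member an isobutyl group. On both sides this group therefore stands directly on an atom whose bonds change. That atom, C3, is a ring atom on the left-hand side and an inner carbon of the diene on the right-hand side, and it is bonded to C6, which is one of the two atoms that lose their bond to C8.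

The level B3LYP-D3(BJ)/def2-SVP and the gas phase are common to the four reaction energies; lower means further towards the negative; at 1.0 kcal/mol or less apart, two reaction energies are too close to call; the four numbers rest on the structures optimised at B3LYP-D3(BJ)/def2-SVP, on which the harmonic frequencies are computed at the same level; for both members the reaction energy is taken between the separate, relaxed molecules of the two sides, right-hand side less left-hand side; each free energy is that of ideal gases at 1 atm and 298.15 K; where one molecule becomes two, vibration is traded for the free motion of a further molecule, and the entropy so gained puts the reaction energy in free energy below the electronic one.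

In electronic energy the oxazol-2-yl member shows a reaction energy of 35.8 kcal/mol, the isobutyl member one of 32.5 kcal/mol; the two differ by 3.3 kcal/mol, with the isobutyl member the lower.

In free energy, 21.3 kcal/mol is computed as the reaction energy of the oxazol-2-yl member, 18.9 kcal/mol as that of the isobutyl member: the isobutyl member is lower in reaction energy by 2.4 kcal/mol.

The difference, the isobutyl member's reaction energy less the oxazol-2-yl member's, is what a formal exchange would cost or give: the isobutyl member's reaction forwards together with the oxazol-2-yl member's backwards.

Between electronic energy and free energy the shifts in reaction energy are -14.5 kcal/mol for the oxazol-2-yl member, -13.6 kcal/mol for the isobutyl member; with its sign, the difference is -3.3 kcal/mol before and -2.4 kcal/mol after the change, 0.9 kcal/mol apart.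

From 264 reactions of this class 320 pairs were formed and counted: a reaction energy shifts by 14.8 kcal/mol in the median, a difference by 0.3 kcal/mol (sizes only); eight in ten differences change by 0.7 kcal/mol at most; a lower member is named in electronic energy in 192 pairs; in free energy that member stays lower in 163, gives way in none, and the call is too close in 29; that count includes this pair.

For a pair of the class that was not counted, estimate the difference in free energy by the one in electronic energy; eight times out of ten the two lie within 0.7 kcal/mol; the lower member stays the lower in 163 of 192 pairs that can be ranked; for a single reaction energy the median shift is 14.8 kcal/mol, two times the difference's 0.3 kcal/mol or more; the counts compare one setting with the other and give no verdict on the harmonic treatment.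

Carried over unchanged, this pair's difference would be off by 0.9 kcal/mol, outside the 0.7 kcal/mol allowed; the ranking is the same both times: the isobutyl member lies lower in electronic energy and in free energy.

How often such an estimate holds was counted on some computed cases of the class; for further cases it may hold less often.

On the same geometries the more reliable ωB97M-V/def2-TZVP gives electronic reaction energies of +29.1 kcal/mol for the oxazol-2-yl member and +27.0 kcal/mol for the isobutyl member.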